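`[H]/N=[C:6](\[CH:8]=C)[CH2:5][C:1](=O)CN`

Note to self, bonds to be made and broken among C1, C5, C6 and C8, straight from the drawing: `[H]/N=[C:6](\[CH:8]=C)[CH2:5][C:1](=O)CN>>N=[C:6]=[CH2:5].C=[CH:8][C:1](=O)CN`. The steps of one class all share one pattern of changing bonds between the same elements; in this step a carbon-carbon bond forms, two carbon-carbon bonds break and a carbon-carbon single bond becomes a double bond; the members are steps that start from one molecule, taken from two public data sets and computed anew. Membership goes by the changing bonds and by which of them share an atom, not by what else the molecule bears; the largest member has 10 non-hydrogen atoms.

The reactant `[H]/N=[C:6](\[CH:8]=C)[CH2:5][C:1](=O)CN` is one open chain, and the four labelled atoms run along it as C1, C5, C6, C8, joined by three single bonds. C1 and C8 are the two ends of that stretch, with no bond between them in the reactant. C6 is an imine carbon: it has a double bond to a nitrogen carrying one hydrogen, plus its single bonds to C5 and C8. C5 is a methylene carbon linking C6 to C1. C1 is a ketone carbon, bearing its oxygen and an aminomethyl group. C8 is a vinyl carbon, with one hydrogen and a double bond to a terminal methylene carbon.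

C1-C8 forms, C5-C1 breaks, C6-C8 breaks, and C5-C6 rises to a double bond. At the saddle point the reacting atoms C1, C5, C6 and C8 form a ring of four atoms. One molecule becomes two. `[CH2:5]=[C:6]=N` is a ketenimine, where C6 bears the nitrogen and the new double bond to C5. `C=[CH:8][C:1](=O)CN` is a vinyl ketone, where C1 now bears C8.

The two barriers told here count from the minimum at the reactant end of the path; in this class one molecule passes through the saddle point; all at B3LYP-D3(BJ)/def2-SVP in the gas phase, the geometries and harmonic frequencies too. Zero-point energy is what a molecule's vibrations keep at absolute zero; a barrier takes in its change from starting point to saddle point. This step has an electronic barrier of 86.7 kcal/mol; with zero-point energy it stands at 82.3 kcal/mol: a correction of -4.4 kcal/mol. Four in five of 406 counted steps of the class show a correction from -3.8 kcal/mol to -2.0 kcal/mol, median -2.8 kcal/mol; this step's correction lies under that range. With 2.8 kcal/mol taken off, the electronic barrier met the barrier with zero-point energy within 1.0 kcal/mol in at least four of five counted steps; the same serves for a further step of the class. Here: 86.7 kcal/mol less 2.8 kcal/mol leaves 83.9 kcal/mol, against 82.3 kcal/mol computed: 1.6 kcal/mol apart, outside the margin.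

How often such an estimate holds was counted on some computed cases of the class; for further cases it may hold less often.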